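The forecaster thought of one thing on seeing `CC(C)C[N:5](CCC[CH2:3][Br:4])[C@H](c1ccc(Cl)cc1)c1ccc(-c2ncnc3[nH]cnc23)cc1>>CC(C)C[N+:5]1([C@H](c2ccc(Cl)cc2)c2ccc(-c3ncnc4[nH]cnc34)cc2)CCC[CH2:3]1.[Br-:4]`: the lone pair of N5 should attack C3 from the back and push bromide out. The drawing shows a ring closure in which an amine displaces bromide from its own chain. The drawing gives the rest. N5 carries an isobutyl group, a diarylmethyl group and a four-carbon chain, and C3 is the methylene end of that chain, bonded to Br4. N5-C3 forms and C3-Br4 breaks. In the product N5 carries a formal positive charge, and bromide stands apart as an anion. The new ring has five members.

The forecaster reasoned that a neutral molecule turning into a cation and an anion should face a high barrier. It also expected a late transition state with strong ionic character. Several things should soften that cost. The forecaster argued that bromide would be a good leaving group and would stay close to the new ammonium centre, whose attraction should help. Against this, the forecaster judged that the groups on nitrogen would be squeezed as it turns tetrahedral. The forecaster thought those groups would also make the amine less basic. The short tether should bend the approach and cost some overlap, and the chain would need to fold as well. The forecaster concluded that one figure for the barrier should cover these effects. It reasoned that the late transition state should stretch C3-Br4 well beyond its normal length. It argued that N5-C3 should stay above its final length, and that the ring and the groups on nitrogen would keep it from shortening further.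

A neural network potential, OrbMol v2, supplied both geometries and energies. Throughout, the scale is gas-phase electronic energy, and a barrier counts from the minimum at the reactant end of the path, where nothing else is named. The calculation arrives at a barrier that comes to 32.3 kcal/mol. The blind forecast of 24.0 kcal/mol for the barrier was 8.3 kcal/mol too low. The overall step carries a 2.5 kcal/mol reaction energy between the minima at the two ends of the path, where the products lie together as an ion pair. Only one starting conformer was followed.

Now the bond that breaks. The optimised structures have C3-Br4 measuring 1.95 Å at the reactant end of the path. Next to that stands C3-Br4 measuring 2.47 Å at the transition state. The forecast of 2.55 Å for C3-Br4 was 0.08 Å too long. Bond orders are Wiberg's, from GFN2-xTB. On that scale the two bonds stand at a C3-Br4 bond order of 0.57 at the transition state and an N5-C3 bond order of 0.31. By these bond orders, the transition state lies earlier than the late one the forecaster expected.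

For the bond that forms, the ring comes with N5-C3 measuring 1.51 Å at the product end of the path. Its counterpart is N5-C3 measuring 2.05 Å at the transition state. The forecast of 2.05 Å for N5-C3 was right to the printed digit. The potential was fitted to reproduce ωB97M-V/def2-TZVPD. The uphill reaction energy belongs to the gas phase. A polar solvent stabilises the ammonium and bromide ions, and there such a ring closure runs downhill.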